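Let us begin with what sits on the reacting atoms, and put the whole step on the board: `COc1ccc([N:4]=[N+:5]=[N-:7])cc1.CO[C:9]#[CH:1]>>COc1ccc(-[n:4]2[n:5][n:7][c:9](OC)[cH:1]2)cc1`. On the left, N4 carries a benzene ring with a methoxy group para to the azide. N5 stands in the middle of the azide, and N7 at its end carries no substituent. In the alkyne, C9 carries a methoxy group and C1 carries a hydrogen. Reading across the arrow, N4-C1 and N7-C9 are the two new bonds. The product contains a ring of five atoms, with the aryl group on one nitrogen and the methoxy group on a carbon. The step drawn here, read from left to right, is a 1,3-dipolar cycloaddition of an azide to an alkyne.

Now we ask how high the saddle point between these two molecules stands. Which kind of energy do we mean when we say that? And from which starting point do we count? Unless something else is named, barriers are counted from the separated molecules and given in electronic energy, in the gas phase, at ωB97M-V/def2-TZVP//B3LYP-D3(BJ)/def2-SVP. The calculation gives a barrier of 21.9 kcal/mol in electronic energy above the separated molecules at ωB97M-V/def2-TZVP//B3LYP-D3(BJ)/def2-SVP in the gas phase.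

Let us go down the kinds of energy, one line at a time. Zero-point energy is the vibrational energy that a molecule keeps even in its ground state. With that term included, we write a barrier of 22.6 kcal/mol in electronic energy with zero-point energy above the separated molecules at ωB97M-V/def2-TZVP//B3LYP-D3(BJ)/def2-SVP in the gas phase. The next line on the board is a barrier of 22.3 kcal/mol in enthalpy above the separated molecules at ωB97M-V/def2-TZVP//B3LYP-D3(BJ)/def2-SVP in the gas phase. Then comes a barrier of 34.4 kcal/mol in free energy (harmonic, 1 atm) above the separated molecules at ωB97M-V/def2-TZVP//B3LYP-D3(BJ)/def2-SVP in the gas phase. Treating the low modes differently gives a barrier of 35.6 kcal/mol in free energy (low modes after Grimme, 1 atm) above the separated molecules at ωB97M-V/def2-TZVP//B3LYP-D3(BJ)/def2-SVP in the gas phase. Changing the standard state, we write a barrier of 32.5 kcal/mol in free energy (harmonic, 1 M) above the separated molecules at ωB97M-V/def2-TZVP//B3LYP-D3(BJ)/def2-SVP in the gas phase. The last line of this column is a barrier of 33.7 kcal/mol in free energy (low modes after Grimme, 1 M) above the separated molecules at ωB97M-V/def2-TZVP//B3LYP-D3(BJ)/def2-SVP in the gas phase.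

So far, every count has begun at the separated molecules. The two partners also form a complex, and that gives us a second starting point. What do we read from there? This zero gives a barrier of 25.5 kcal/mol in electronic energy above the complex of the two partners at ωB97M-V/def2-TZVP//B3LYP-D3(BJ)/def2-SVP in the gas phase. The same complex also serves as the zero for a barrier of 28.6 kcal/mol in free energy (harmonic, 1 M) above the complex of the two partners at ωB97M-V/def2-TZVP//B3LYP-D3(BJ)/def2-SVP in the gas phase. Counted from the complex of the two partners the barrier in electronic energy at B3LYP-D3(BJ)/def2-SVP in the gas phase is 5.1 kcal/mol higher than counted from the separated molecules. The depth of the complex is no sharp number here: in a double-zeta basis close partners borrow each other's basis functions, and that lowers both the complex and the transition state by a few kcal/mol against the separated molecules.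

Where does the step lead? The step shows a -77.0 kcal/mol reaction energy in electronic energy between the minima at the two ends of the path at ωB97M-V/def2-TZVP//B3LYP-D3(BJ)/def2-SVP in the gas phase. The geometry method gives a -74.4 kcal/mol reaction energy in electronic energy between the minima at the two ends of the path at B3LYP-D3(BJ)/def2-SVP in the gas phase.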